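Start with what sits around the reacting atoms in this step: `Fc1cc(F)cc(-c2ccc[c:8]([N:6]=[N+:5]=[N-:9])[n:2]2)c1>>Fc1cc(F)cc(-c2ccc[c:8]3[n:6][n:5][n:9][n:2]23)c1`. C8 is a ring carbon of a pyridine, and it carries the azide group through N6. Its neighbour in the ring is the pyridine nitrogen N2. The other ring neighbour of N2 is a carbon that bears a phenyl ring with two fluorines, each meta to the bond between the two rings. The step drawn here, read from left to right, is an azide-tetrazole ring closure.

What are you looking at on the left? One neutral molecule, an aryl azide: a chain of three nitrogens, N6, N5 and N9, hangs from C8, and as drawn N5 carries a positive formal charge and N9 a negative one. N9 is the end of that chain, bonded to N5 alone. And on the right? One neutral molecule again, an isomer of the first, now with two fused rings. The six-membered pyridine ring shares the edge between C8 and N2 with a five-membered ring made of C8, N6, N5, N9 and N2: one carbon and four nitrogens.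

Which bond is new? N2-N9 forms, joining the end of the azide chain to the pyridine nitrogen. Which bond is gone? None is drawn as breaking. C8-N6, a single bond on the left, gains double-bond character on the right. What about the formal charges? Those on N5 and N9 are gone on the product side. N2 has two bonded neighbours on the left, and on the right it has three.

Each reaction energy is taken between the reactant and the product, each at its lowest located minimum; one set of geometries, optimised at B3LYP-D3(BJ)/def2-SVP, serves both levels; electronic energies in the gas phase are used throughout. This step's reaction energy reads 5.4 kcal/mol at B3LYP/def2-SVP and 4.1 kcal/mol at B3LYP-D3(BJ)/def2-SVP: a shift of -1.3 kcal/mol. In this class, with 401 steps counted, the median shift is -0.8 kcal/mol and eight of ten fall between -1.2 kcal/mol and -0.3 kcal/mol; among those counted, this step lies under that span. With a further step of this class in hand, take 0.8 kcal/mol off the value at B3LYP/def2-SVP, and the result estimates its reaction energy at B3LYP-D3(BJ)/def2-SVP, usually to within 0.5 kcal/mol (how far the span above reaches from its median); the margin tells how well the one level can stand in for the other in this class, not how accurate either is. On this step: 5.4 kcal/mol less 0.8 kcal/mol gives 4.6 kcal/mol; at B3LYP-D3(BJ)/def2-SVP the calculation gives 4.1 kcal/mol; the difference, 0.5 kcal/mol, is inside the margin; a step beyond the span's end nearer the median can still lie inside the margin, which is the span's longer side.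

How often such an estimate holds was counted on some computed cases of the class; for further cases it may hold less often.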